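As drawn in `c1ccc([C:2]#[N+:4][N-:9][C:6](c2ccco2)=[CH2:7])cc1>>c1ccc([C:2]2=[N:4][N:9]=[C:6](c3ccco3)[CH2:7]2)cc1`, a phenyl ring sits on C2, and a furan ring, attached through the carbon next to its oxygen, sits on C6. C7, the neighbour of C6, is a methylene end and bears two hydrogens. The reactant is one open-chain molecule, and no second partner enters the reaction. In it, C2 is triply bonded to N4, N4 is singly bonded to N9, N9 is singly bonded to C6, and C6 is doubly bonded to C7. N4 carries a formal positive charge and N9 a formal negative charge, which leaves the molecule neutral overall. The two outer atoms of this chain, C2 and C7, are the ones that meet: the C2-C7 bond forms, and C7 is now a methylene carbon bonded to both C2 and C6. In the same step, C6-C7 drops to a single bond and N9-C6 rises to a double bond, while C2-N4, triple in the reactant, stands as a double bond in the product. N4 and N9 bear no formal charge in the product. The new ring of the product has five atoms, two of them nitrogen and adjacent to each other.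

We have computed 34 reactions of this reaction's class ourselves and counted them into a card (the numbers of one class's reactions, counted together); as drawn, each of them is a 1,5-electrocyclisation of an N-vinyl nitrile imine; all of them start from an N-vinyl nitrile imine with phenyl on the nitrile carbon and a group on the vinyl carbon that bears nitrogen. A barrier counts from the minimum at the reactant end of the path; all energies are electronic, at ωB97M-V/def2-TZVP//B3LYP-D3(BJ)/def2-SVP in the gas phase. On the card the middle eight tenths of the barriers run from 11.8 kcal/mol to 14.4 kcal/mol, around a median of 13.3 kcal/mol. Tried on its own members, each left out in turn, the median of the others misses the calculated barrier by 0.8 kcal/mol on the mean; 91% of these estimates lie within two kcal/mol. The card's estimate for this reaction, made without it, comes to 13.3 kcal/mol. This reaction's own calculation finds a barrier of 13.3 kcal/mol. Of the card's barriers eight in ten fill a range, and this one lies inside it. The estimate meets the calculated barrier to the tenth; the card's mean error is 0.8 kcal/mol. At the saddle point, C2-C7 spans 2.39 Å to 2.45 Å over the card's middle eight tenths, is estimated at 2.41 Å and calculated at 2.42 Å.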